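Study notes on one step, drawn with labels on the reacting atoms: `C[C:2](Br)=[CH2:5].C1CCC([C:7](=[O:8])[O:3][OH:4])C1>>C[C@@:2]1(Br)[CH2:5][O:4]1.C1CCC([C:7]([OH:8])=[O:3])C1`.

The forecaster's first thought on seeing these structures was that the bromine on C2 would draw electron density out of the double bond by induction. It reasoned that this would make the double bond a poorer nucleophile toward the electrophilic oxygen.

As drawn, from left to right, this step is an epoxidation of an alkene by a peracid (the Prilezhaev reaction).

Partner A is `[CH2:5]=[C:2](C)Br`, which bears C2 and C5, and partner B is `[O:8]=[C:7]([O:3][OH:4])C1CCCC1`, which bears O3, O4, C7, O8 and H4.

Reading the drawing: C2 carries the bromine and a methyl group, and C5 is the methylene end. Partner B has a carbon ring of five members. Its side chain runs from C7 through O3 and O4 to H4, with O8 double-bonded to C7. C5-O4, C2-O4 and H4-O8 form, while O4-H4 and O4-O3 break. C5 and C2 both end up bonded to O4, so a ring closes. H4 moves from O4 to O8. On the way C5-C2 drops to a single bond, C7-O8 drops to a single bond and O3-C7 rises to a double bond.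

Back to the forecast. The forecaster reasoned that the alkene would have to push electron density into the breaking oxygen-oxygen bond, so the barrier should stand above that of a simple alkene. The forecaster reasoned that tightening the pair would add an entropic toll on top. The forecaster guessed a figure for the barrier above the complex from these thoughts. The forecaster expected C2-O4 to be somewhat long at the transition state. It expected O4-O3 to be stretched but intact. The forecaster guessed a length for each of these two bonds. The forecaster concluded that long carbon-oxygen contacts and an incipient proton transfer would place the transition state early.

Now the computed path. In the calculation, the path has a single stage, and the saddle point carries a single imaginary frequency of 482i cm-1.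

Start with the contact to the substituted carbon. The optimised structure has C2-O4 at 2.28 Å at the transition state. The forecast of 2.15 Å for C2-O4 came out 0.13 Å too short, which counts as a hit.

On the methylene end, the same structure has C5-O4 at 1.90 Å.

Then the peroxide link, which begins with O4-O3 at 1.43 Å at the reactant end of the path and arrives at O4-O3 at 1.86 Å at the transition state. The forecast of 1.85 Å for O4-O3 came out 0.01 Å too short, which counts as a hit.

For the moving hydrogen, H4-O8 at the transition state, 1.61 Å, is longer than O4-H4, 1.01 Å.

Lengths alone leave the electrons out, so bond orders come next. Charges are IAO charges and bond orders are Wiberg bond orders in the IAO basis, at B3LYP-D3(BJ)/def2-SVP. Across the two new contacts to oxygen, the bond order of C5-O4 at the transition state, 0.42, is larger than that of C2-O4, 0.21. On O4 itself, the bond order of O4-H4 at the transition state, 0.71, is larger than that of O4-O3, 0.48. The old double bond of partner A carries a C5-C2 bond order of 1.47 at the transition state. Around C7, the saddle point has an O3-C7 bond order of 1.34 and a C7-O8 bond order of 1.55.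

How far has each bond come? C5-O4 stands at 46% of its change in bond order, and C2-O4 stands at 21% of its change in bond order. For the peroxide link, O4-O3 stands at 50% of its change in bond order. On the hydrogen side, O4-H4 stands at 11% of its change in bond order, and H4-O8 stands at 14% of its change in bond order. The several forming and breaking bonds have made 29% of their change in bond order on average. The blind forecast that the transition state would be early holds: the saddle point is early.

As for the sequence, along the path C2-O4 lags behind C5-O4, and along the path H4-O8 and O4-H4 change together.

What moves in the imaginary mode? Of the stretching of the several forming and breaking bonds in the imaginary mode, C5-O4 makes up 48%, and of the stretching of the several forming and breaking bonds in the imaginary mode, O4-O3 makes up 31%.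

Which way does charge go between the two molecules? Partner A has given up 0.34 e of charge at the transition state, and partner B has taken up 0.34 e of charge at the transition state.

Energies now. Barriers are counted from the complex of the two partners; unless something else is named they are given in free energy (low modes after Grimme, 1 M), in the gas phase, at ωB97M-V/def2-TZVP//B3LYP-D3(BJ)/def2-SVP.

Which pair of frontier orbitals lies closer? The gap from the HOMO of partner B to the LUMO of partner A at B3LYP-D3(BJ)/def2-SVP, 7.6 eV, is larger than the gap from the HOMO of partner A to the LUMO of partner B at B3LYP-D3(BJ)/def2-SVP, 6.6 eV.

What does reshaping each molecule cost? The electronic distortion energy of partner A at B3LYP-D3(BJ)/def2-SVP in the gas phase, 2.6 kcal/mol, is smaller than that of partner B, 28.3 kcal/mol. Against that cost stands an electronic interaction energy of -16.0 kcal/mol between the two distorted partners at the transition state at B3LYP-D3(BJ)/def2-SVP in the gas phase.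

Over the whole step the calculation has a reaction energy in free energy (low modes after Grimme, 1 M) between the minima at the two ends of the path at ωB97M-V/def2-TZVP//B3LYP-D3(BJ)/def2-SVP in the gas phase that comes to -51.0 kcal/mol.

For the climb, one figure comes from the plain electronic surface, a 15.0 kcal/mol barrier in electronic energy above the separated molecules at B3LYP-D3(BJ)/def2-SVP in the gas phase.

The figure these notes care about is a 32.4 kcal/mol barrier in free energy (low modes after Grimme, 1 M) above the complex of the two partners at ωB97M-V/def2-TZVP//B3LYP-D3(BJ)/def2-SVP in the gas phase. The blind forecast of 21.0 kcal/mol for the barrier in free energy (low modes after Grimme, 1 M) above the complex of the two partners at ωB97M-V/def2-TZVP//B3LYP-D3(BJ)/def2-SVP in the gas phase came out 11.4 kcal/mol too low.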